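`C[C:5]#[N+:4][O-:2].CO[C@@H](C)[CH:8]=[O:3]`

The ring of atoms in which the bonds change, as I want to remember it: C5, N4, O2, C8, O3, five atoms at the transition state. The reaction as drawn is `C[C:5]#[N+:4][O-:2].CO[C@@H](C)[CH:8]=[O:3]>>CO[C@@H](C)[C@H:8]1[O:2][N:4]=[C:5](C)[O:3]1`. As drawn, from left to right, this step is a 1,3-dipolar cycloaddition of a nitrile oxide to a carbonyl group.

Start with the left-hand partner. It is the nitrile oxide with a methyl group on C5, and its three reacting atoms run in a chain: C5 triply bonded to N4, N4 singly bonded to O2. As drawn, N4 carries a formal positive charge and O2 a formal negative charge. The methyl group is the only substituent this molecule has.

The right-hand partner is an aldehyde. C8 is the aldehyde carbon, doubly bonded to O3 and carrying one hydrogen. Its other neighbour is a stereocentre, a carbon bearing a methoxy group, a methyl group and a hydrogen. This stereocentre is drawn with the same three groups on both sides of the arrow, and the methoxy oxygen stands two bonds away from C8.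

Now the bonds, atom by atom. Two bonds form: C5-O3 joins the nitrile oxide carbon to the aldehyde oxygen, and O2-C8 joins the nitrile oxide oxygen to the aldehyde carbon. Note the direction, carbon to oxygen at one end and oxygen to carbon at the other. C5-N4, triple as drawn, ends up as a double bond, and O3-C8 drops to a single bond.

The product is a neutral molecule with a five-membered ring made of C8, O2, N4, C5 and O3, and the formal charges of the nitrile oxide are gone. In it C5 holds its methyl group, with a double bond to N4 and a single bond to O3. C8 is bonded to both ring oxygens, O2 and O3, to its hydrogen, and to the carbon with the methoxy group. C8 is drawn as a new stereocentre, so the product has two stereocentres on neighbouring carbons.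

A bond's progress is the share made of its change in Wiberg bond order from end to end of the path; the energies, electronic, in the gas phase, at B3LYP-D3(BJ)/def2-SVP, count from the complex of the two partners. This step's barrier is 16.2 kcal/mol and its reaction energy -27.9 kcal/mol. The saddle point in numbers: C5-O3 1.98 Å (bond order 0.30) and O2-C8 2.10 Å (bond order 0.32). 31%: so far, on the mean, the two forming bonds have come at the saddle point; over 50 steps of the class, computed alike, the median is 30%, and the middle eight tenths run from 27% to 31%: this step lies at the upper edge of that span, within a point of its end. Cut in two at their median reaction energy, -28.4 kcal/mol, these steps part so: the more downhill half has its saddle points at a median of 29%, the other half at 31%: in this class the bonds have come less far at the saddle points of the more downhill steps; this step is of the less downhill half. Beside two other classes computed alike, from the most downhill on, each with its median reaction energy and the median of how far the bonds have come at its saddle points: 66 steps of the kind a 1,5-electrocyclisation of a C-vinyl nitrile ylide: -42.9 kcal/mol, 25%; this step's own class, 50 steps: -28.4 kcal/mol, 30%; 624 steps of the kind a [1,5]-sigmatropic hydrogen shift: -1.7 kcal/mol, 49%. Eight of ten or more of the steps of this step's class keep within 3 points of its median; allow for as much on a next step of the class; less far the more downhill that next step is. This step's reaction energy is better taken from ωB97M-V/def2-TZVP, which on the same geometries gives -35.9 kcal/mol. At ωB97M-V/def2-TZVP the median reaction energy for this step's class would be about -38 kcal/mol in place of -28.4 kcal/mol. At ωB97M-V/def2-TZVP the median reaction energy for the 1,5-electrocyclisation of a C-vinyl nitrile ylide would be about -51 kcal/mol in place of -42.9 kcal/mol.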